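`COc1cccc([C@@:2]2(C)[CH:4]=[CH:6][CH2:8][S:3]2(=O)=O)c1>>COc1cccc(/[C:2](C)=[CH:4]/[CH:6]=[CH2:8])c1.O=[S:3]=O`

`CC(C)C[C@@:2]1(C)[CH:4]=[CH:6][CH2:8][S:3]1(=O)=O>>CC(C)C/[C:2](C)=[CH:4]/[CH:6]=[CH2:8].O=[S:3]=O`

One class holds both reactions shown: taken from left to right as drawn, either one is a cheletropic loss of sulfur dioxide from a 3-sulfolene to a diene.

Both the 3-methoxyphenyl member and the isobutyl member start from a five-membered ring closed by S3, C2, C4, C6 and C8. In each ring, S3 carries two oxygens, C2 carries a methyl group, C8 is a methylene carbon, and C4 and C6 share the double bond. The right-hand side of each reaction has two separate molecules: an open-chain diene with the carbon sequence C2, C4, C6, C8, and sulfur dioxide, which holds S3 and its two oxygens.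

The bond changes are the same for both members. C2-S3 breaks and C8-S3 breaks, so S3 has no bond to carbon on the right-hand side. C2-C4 rises to a double bond. C6-C8 rises to a double bond. C4-C6 drops to a single bond.

The one group that is changed sits on C2, an atom whose bonds change, on both sides of each reaction. On the left-hand side, C2 is a ring carbon with four neighbours; on the right-hand side, it is a diene end with three. In the 3-methoxyphenyl member, C2 is bonded to a carbon of the benzene ring, and the methoxy group is further off, meta to that carbon. In the isobutyl member, C2 is bonded to the group's methylene carbon, and the branching carbon is one atom further off.

Which member has the lower, that is the more negative, reaction energy is said only for differences above 1.0 kcal/mol; reactants and products keep their gas-phase structures, and the solvent model is applied to these in a single-point calculation; what is compared throughout is the electronic reaction energy at B3LYP-D3(BJ)/def2-SVP; for both members the reaction energy is taken between the separate, relaxed molecules of the two sides, right-hand side less left-hand side.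

For the reaction energy in the gas phase the calculation returns 6.9 kcal/mol for the 3-methoxyphenyl member and 9.6 kcal/mol for the isobutyl member: a difference of 2.7 kcal/mol, and the 3-methoxyphenyl member lies lower.

In a conductor-like polarizable continuum model of toluene the 3-methoxyphenyl member shows a reaction energy of 8.0 kcal/mol, the isobutyl member one of 10.9 kcal/mol; the two differ by 2.9 kcal/mol, with the 3-methoxyphenyl member the lower.

Run the isobutyl member's reaction forwards and the 3-methoxyphenyl member's backwards, on paper: the energy of that exchange is the isobutyl member's reaction energy less the 3-methoxyphenyl member's.

As the medium changes, the 3-methoxyphenyl member's reaction energy shifts by +1.1 kcal/mol, the isobutyl member's by +1.3 kcal/mol; the difference was +2.7 kcal/mol and becomes +2.9 kcal/mol: a change of 0.2 kcal/mol.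

For 365 pairs from 285 reactions of the class, a reaction energy shifts by 1.7 kcal/mol in the median, a difference by 0.2 kcal/mol (sizes only); eight in ten differences change by 0.5 kcal/mol at most; a lower member can be named in the gas phase in 269 pairs: in the conductor-like model of toluene the same member is lower in 262, the other in none, and the call is too close in 7; that count includes this pair.

Looking ahead to the next pair of this class, the difference in the gas phase is kept as the estimate in the conductor-like model of toluene, with 0.5 kcal/mol either way covering eight cases out of ten; of the 269 ranked pairs the ranking survives in 262; one reaction energy alone shifts by 1.7 kcal/mol in the median, at least double the 0.2 kcal/mol of a difference; the counts compare one setting with the other and give no verdict on the continuum model.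

This pair's own difference changes by 0.2 kcal/mol between the two settings, within the rule's 0.5 kcal/mol; in the gas phase as in the conductor-like model of toluene, the lower reaction energy belongs to the 3-methoxyphenyl member.

How often such an estimate holds was counted on some computed cases of the class; for further cases it may hold less often.

With the geometries unchanged, a better level, ωB97M-V/def2-TZVP, gives gas-phase reaction energies of +14.8 kcal/mol for the 3-methoxyphenyl member and +15.9 kcal/mol for the isobutyl member.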